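At the reactant end of the path nothing has moved yet: there are two molecules, each with all its bonds as drawn. Written out with its labelled atoms, the step is `C/[CH:7]=[N+:3](/C)[O-:1].FC(F)(F)[N:9]=[CH2:6]>>C[C@@H:7]1[N:3](C)[O:1][CH2:6][N:9]1C(F)(F)F`. As drawn, from left to right, this step is a 1,3-dipolar cycloaddition of a nitrone to an imine.

Take the nitrone atom by atom, the way you would read any reagent before using it. Its carbon, C7, carries a methyl group and one hydrogen and is double-bonded to N3. N3 carries another methyl group and O1, and as drawn N3 has the formal positive charge and O1 the formal negative one. The reacting ends of this partner are C7 and O1, with N3 between them. In the imine, C6 is a methylene end, with two hydrogens and a double bond to N9. N9 carries the trifluoromethyl group, directly on the nitrogen that reacts.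

Now count what has to change to get from these two molecules to the product. Two bonds form, and both are new links between the partners: C7-N9 joins the nitrone carbon to the imine nitrogen, and O1-C6 joins the nitrone oxygen to the methylene end. C7-N3 drops to a single bond, and N9-C6 drops to a single bond. No bond breaks outright, and the formal charges on N3 and O1 are gone in the product as drawn.

The product is a saturated ring of five atoms, running C7, N3, O1, C6, N9 and back to C7. Every substituent comes along. C7 keeps its methyl group and its hydrogen, is now a stereocentre, and stands between the two ring nitrogens. N3 keeps its methyl group, and N9 keeps its trifluoromethyl group. C6 is now a ring methylene between O1 and N9.

The path runs through a saddle point of exo shape and down to both ends. How far along that path do the two new bonds stand at the saddle point, and where does that put this step among the others of its class?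

A bond's progress is the share made of its change in Wiberg bond order from end to end of the path; the energies, electronic, in the gas phase, at B3LYP-D3(BJ)/def2-SVP, count from the complex of the two partners. The barrier comes to 15.3 kcal/mol, the reaction energy to -14.2 kcal/mol. At the saddle point C7-N9 measures 2.32 Å (bond order 0.26) and O1-C6 measures 1.74 Å (bond order 0.59). 43%: so far, on the mean, the two forming bonds have come at the saddle point; over 39 steps of the class, computed alike, the median is 44%, and the middle eight tenths run from 39% to 47%: this step lies inside that span. Of these steps the half with a reaction energy of -12.6 kcal/mol or under has its saddle points at a median of 43%, the other half at 46%: in this class the bonds have come less far at the saddle points of the more downhill steps; this step is of the more downhill half. Over 116 classes computed alike the classes' saddle points lie at a median of 27% in the most downhill third of the classes, by their median reaction energies (-107.7 kcal/mol to -31.9 kcal/mol), of 40% in the middle third and of 51% in the third at the uphill end (-6.0 kcal/mol to +37.8 kcal/mol); this step's class, at -12.6 kcal/mol, stands in the middle third; for related steps textbooks know this direction, the more downhill the earlier the saddle point, as the Hammond postulate. In this step's class the bonds have come within 5 points of the class's median in eight of ten or more of the steps: so much to allow for on a next step of the class; less far the more downhill that next step is.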